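In `O[c:2]1[nH][cH:3][cH:4][cH:5]1>>O[C@:2]12N[C@H:3]1[CH:4]=[CH:5]2`, the bond to be made is C2-C3, and the bonds that change order are C2-C5, C5-C4 and C3-C4. Sorted by what happens to the bonds, this step stands with steps that start from one molecule, from two public data sets, recomputed at one level, in which likewise a carbon-carbon bond forms, an aromatic carbon-carbon bond becomes a double bond, two aromatic carbon-carbon bonds become single bonds and two aromatic carbon-nitrogen bonds become single bonds. Membership goes by the changing bonds and by which of them share an atom, not by what else the molecule bears; the largest member has 9 non-hydrogen atoms. The reactant is a pyrrole, a five-membered ring of four carbons and one nitrogen, drawn aromatic, and the ring runs C2, nitrogen, C3, C4, C5 and back to C2. The nitrogen carries a hydrogen and stands between C2 and C3. C2 bears the hydroxyl group, and C3, C4 and C5 each bear one hydrogen. C2-C3 forms across the ring, joining two atoms that are linked through the nitrogen in the reactant. In the same step, C2-C5 drops to a single bond, C3-C4 drops to a single bond and C5-C4 rises to a double bond. The product is a bicycle in which C2-C3 is the edge shared by two new rings: a three-membered ring of C2, the nitrogen and C3, and a four-membered ring of C2, C3, C4 and C5. C2 now bears the hydroxyl group, the nitrogen, C3 and C5, and C3 bears the nitrogen, C2, C4 and one hydrogen. C2 and C3 are drawn as stereocentres. Measured from the minimum at the reactant end of the path, the two barriers share one level, B3LYP-D3(BJ)/def2-SVP, which also gave geometries and harmonic frequencies; the gas counts as ideal, 1 atm, 298.15 K; in this class one molecule passes through the saddle point. Zero-point energy, thermal enthalpy and entropy all change on the way up; the first two changes, and minus the temperature times the third, make the electronic barrier a free energy of activation. In free energy the barrier of this step reads 97.2 kcal/mol, in electronic energy 99.9 kcal/mol: they differ by the correction, -2.7 kcal/mol. Counted over 58 of the class's steps, the correction has a median of -1.8 kcal/mol; the middle four fifths reach from -2.8 kcal/mol to -0.9 kcal/mol; the step told here lies inside that range. With 1.8 kcal/mol taken off, the electronic barrier met the barrier in free energy within 1.0 kcal/mol in at least four of five counted steps; the same serves for a further step of the class. Here: 99.9 kcal/mol less 1.8 kcal/mol leaves 98.1 kcal/mol, against 97.2 kcal/mol computed: 0.9 kcal/mol apart, inside the margin.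

How often such an estimate holds was counted on some computed cases of the class; for further cases it may hold less often.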